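`[H]/N=c1/cn[cH:8][cH:4][o:5]1`

Student: How high would you put the barrier for moving H4 from C4 to C8 in this ring, and what would the saddle point look like?

Let me answer by going through a forecast that was made from the drawn structures alone, and then set the calculation beside it. The forecaster thought at once of a hydrogen shift between two neighbouring ring carbons. The step is `[H]/N=c1/cn[cH:8][cH:4][o:5]1>>[H]/N=C1/C=N[CH2:8][C-:4]=[O+:5]1`. The drawing tells us the following. The ring has six atoms. C4 is bonded to the ring oxygen O5 and to C8, and C8 is bonded to the ring nitrogen. C4-H4 breaks and C8-H4 forms. In the product C8 carries two hydrogens, C4 carries none and is drawn with a negative formal charge, and O5 is drawn with a positive one. H4, C4 and C8 are the three atoms of the small ring at the transition state.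

Now the reasoning. The forecaster reasoned that the reactant holds an ordinary, strong bond from C4 to H4 and a delocalized ring. It reasoned that the product gives up this delocalization and leaves C4 as a divalent carbon, a carbene leaning on the lone pair of the neighbouring oxygen. The forecaster concluded that the product should lie very high above the reactant. It expected the transition state to look like the product, with H4 already gone over toward C8. The forecaster also argued that the return from such a carbene would have a barrier of its own, since an oxygen-supported carbene should be reluctant to rearrange. The forward barrier was expected to be the climb to the product plus that extra amount. For the geometry, the forecaster pictured H4 bridging the two carbons, and it expected the distance to C4 to be the longer of the two.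

So much for the expectation; here is the saddle point itself. The calculation gives C8-H4 at 1.29 Å and C4-H4 at 1.37 Å at the transition state. For reference, the hydrogen starts from a C4-H4 distance of 1.09 Å at the reactant end of the path and ends at a C8-H4 distance of 1.11 Å at the product end of the path. The motion across the top of the barrier has a single imaginary frequency of 1264i cm-1.

To ask how far each bond has come we need a measure: the bond orders are of Wiberg's kind, in the IAO basis and the charges are IAO charges, at B3LYP-D3(BJ)/def2-SVP. By that measure the calculation finds that C8-H4 has made 55% of its change in bond order at the transition state, and that C4-H4 has made 59% of its change in bond order. On the pair of them, at the transition state, C4-H4 and C8-H4 are about equally far along. The calculation also gives a synchronicity of 0.96 at the transition state, and the path has a single stage.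

Then the energies, with one convention to settle beforehand: what follows is electronic energy at M06-2X/def2-TZVP on geometries from B3LYP-D3(BJ)/def2-SVP in the gas phase wherever nothing else is named, with each barrier counted from the minimum at the reactant end of the path. The calculation puts the product end at a reaction energy of 56.5 kcal/mol in electronic energy between the minima at the two ends of the path at M06-2X/def2-TZVP//B3LYP-D3(BJ)/def2-SVP in the gas phase. For the climb itself it gives a barrier of 72.0 kcal/mol in electronic energy above the minimum at the reactant end of the path at M06-2X/def2-TZVP//B3LYP-D3(BJ)/def2-SVP in the gas phase.

That leaves the guesses, one at a time. On the height: the blind forecast of 82.0 kcal/mol for the barrier in electronic energy above the minimum at the reactant end of the path at M06-2X/def2-TZVP//B3LYP-D3(BJ)/def2-SVP in the gas phase came out 10.0 kcal/mol too high. On the forming bond: the blind forecast of 1.30 Å for C8-H4 at the transition state came out 0.01 Å too long, which counts as a hit. On the breaking bond: the forecast of 1.40 Å for C4-H4 came out 0.03 Å too long, which counts as a hit. On where the saddle point lies along the path: the blind forecast that the transition state would be late does not hold: the saddle point is central.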